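`C[C@H:6]1[CH:1]=[CH:2][CH2:3][N:7]=[N:9]1`

A methyl group and one hydrogen sit on C6 of the reactant `C[C@H:6]1[CH:1]=[CH:2][CH2:3][N:7]=[N:9]1`. C6 is the one ring carbon that bears a carbon group, and it is a stereocentre as drawn. C3 is a methylene carbon with two hydrogens. C1 and C2 carry one hydrogen each, and N7 and N9 carry nothing beyond their ring bonds. The methyl group therefore stands on a carbon bonded directly to N9, while the carbon bonded directly to N7 bears hydrogens alone.

How are these atoms linked? Going round the six-membered ring, the order is C6, C1, C2, C3, N7, N9, and back to C6. The ring holds a carbon-carbon double bond between C1 and C2 and a nitrogen-nitrogen double bond between N7 and N9, and the two are joined through C6 on one side and through C3 on the other.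

What does the step make of this ring? Drawn whole, it runs `C[C@H:6]1[CH:1]=[CH:2][CH2:3][N:7]=[N:9]1>>C/[CH:6]=[CH:1]/[CH:2]=[CH2:3].[N:7]#[N:9]`, giving the diene `C=C/C=C/C` and dinitrogen `N#N`.

As drawn, from left to right, this step is a retro-Diels-Alder loss of dinitrogen from a 3,6-dihydropyridazine to a diene.

Which bonds are cut? C6-N9 breaks and C3-N7 breaks. These two bonds are all that tie the nitrogen pair to the four ring carbons, so the ring opens and two molecules leave it. Every pair of atoms bonded in the products is already bonded in the reactant, so the drawing holds no bond that forms between atoms previously apart.

What becomes of the bonds that stay? C6-C1 rises to a double bond, and C2-C3 rises to a double bond. C1-C2 drops to a single bond. N7-N9 rises to a triple bond.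

Where do the groups end up? The methyl group stays on C6, which now carries one hydrogen and is a doubly bonded carbon, so the stereocentre of the reactant has no counterpart in the diene. The double bond C6-C1 is drawn trans. C3 becomes the methylene end of the diene, and the chain runs C6, C1, C2, C3. The two nitrogens leave as a molecule of their own, bearing no group at all.

How far have C6-N9 and C3-N7 come at the saddle point of this step?

Energies are electronic, at B3LYP-D3(BJ)/def2-SVP in the gas phase, counted from the minimum at the reactant end of the path; how far a bond has come means the share made of its change in Wiberg bond order between the path's two ends. 8.4 kcal/mol up to the saddle point, -32.0 kcal/mol from end to end of the path. At the saddle point C6-N9 measures 1.85 Å (bond order 0.57) and C3-N7 measures 1.80 Å (bond order 0.61).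

37%: so far, on the mean, the two breaking bonds have come at the saddle point; over 274 steps of the class, computed alike, the median is 38%, and the middle eight tenths run from 35% to 41%: this step lies inside that span. Up to a reaction energy of -31.5 kcal/mol, their median, these steps make up the more downhill half, with saddle points at a median of 38%; the other half at 39%: within a point of each other: in this class the two halves do not part; this step is of the more downhill half. Taken class by class, 87 classes computed alike: the classes' saddle points lie at a median of 27% in the third with the most downhill median reaction energies (-107.9 kcal/mol to -31.5 kcal/mol), 39% in the middle third, 51% in the third at the uphill end (-9.5 kcal/mol to +39.7 kcal/mol); this step's class, at -31.5 kcal/mol, belongs to the first third; for related steps textbooks know this direction, the more downhill the earlier the saddle point, as the Hammond postulate. Eight of ten or more of the steps of this step's class keep within 3 points of its median; allow for as much on a next step of the class.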